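Which bonds change in the step `CC(C)[S:6][O:7][CH2:4][C:2]#[C:3]C1CC1>>CC(C)[S@:6](=[O:7])[C:3](C1CC1)=[C:2]=[CH2:4]`, and what barrier does the calculation give for it? The sulfur S6 carries an isopropyl group and is singly bonded to O7, and O7 is attached to the methylene carbon C4. C4 is bonded to the alkyne carbon C2, and the other alkyne carbon, C3, bears a cyclopropyl ring. As drawn, from left to right, this step is a [2,3]-sigmatropic rearrangement of a propargylic sulfenate to an allenyl sulfoxide. Two drawn bonds define the step: C3-S6 forms and C4-O7 breaks. In the same step the triple bond C3-C2 drops to a double bond, C2-C4 rises to a double bond, and O7-S6 rises to a double bond. At the saddle point the reacting atoms S6, O7, C4, C2 and C3 form a ring of five atoms. In the product, S6 bears the isopropyl group, a double bond to O7 and the new bond to C3. C3 bears the cyclopropyl ring and stands at one end of the allene, whose other end is the methylene carbon C4. Electronic energies in the gas phase, barriers from the reactant at its lowest located minimum; both levels on geometries from B3LYP-D3(BJ)/def2-SVP. Between B3LYP-D3(BJ)/def2-SVP and B3LYP-D3(BJ)/def2-TZVP this step's barrier moves by -5.6 kcal/mol: from 22.5 kcal/mol to 16.9 kcal/mol. Computed alike, 138 steps of its class show a median move of -5.2 kcal/mol; the middle eight tenths reach from -6.1 kcal/mol to -4.3 kcal/mol: this step lies inside that span. What carries over to a next step computed alike is the barrier at B3LYP-D3(BJ)/def2-SVP plus the class's median, with an allowance of 0.9 kcal/mol, as an estimate of the barrier at B3LYP-D3(BJ)/def2-TZVP: no fewer than eight of ten counted steps lay within the allowance. If nothing is added, this step's barrier at B3LYP-D3(BJ)/def2-SVP is 5.6 kcal/mol off the one at B3LYP-D3(BJ)/def2-TZVP; the median puts the sum at 17.3 kcal/mol, a distance of 0.4 kcal/mol: within the allowance. The 138 steps counted do not include this step.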